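Question: for the fragmentation `[H]/[N:7]=[C:1](\C)[C:5](C)(C)[C:8](C)(O)[NH2:3]>>C[C:1]([NH2:7])=[C:5](C)C.[H]/[N:3]=[C:8](\C)O`, how does the computed barrier depend on the level at which the energy is evaluated?

Answer. Start with the bonds. N7-H3 forms, while N3-H3 breaks and C5-C8 breaks. Alongside these, C8-N3 rises to a double bond, C1-C5 rises to a double bond, and C1-N7 drops to a single bond. The reactant `[H]/[N:7]=[C:1](\C)[C:5](C)(C)[C:8](C)([NH2:3])O` carries an imine nitrogen, N7, on C1. C1 is joined to the quaternary carbon C5, and C5 is joined to C8, which bears a methyl group, a hydroxyl group and the amino nitrogen N3 with its hydrogen H3. Counting N7, C1, C5, C8, N3 and H3 shows how the hydrogen can be handed over: at the saddle point the reacting atoms form a ring of six atoms. The molecule then comes apart into two fragments, the enamine `CC(C)=C(C)N` and `[H]/N=C(\C)O`.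

The saddle point and the minima on both sides of it were optimised at B3LYP-D3(BJ)/def2-SVP in the gas phase; every other level is a single point on those geometries. As a convention, what follows is electronic energy at B3LYP-D3(BJ)/def2-SVP in the gas phase wherever nothing else is named, with each barrier counted from the minimum at the reactant end of the path.

Two things are open. What does a change of level do to the barrier of this step? And how high is the barrier at each level?

The shifts come before the barriers, beginning with the level of the same name that has no dispersion term: in electronic energy in the gas phase, the change from B3LYP-D3(BJ)/def2-SVP to B3LYP/def2-SVP//B3LYP-D3(BJ)/def2-SVP moves the barrier, counted from the minimum at the reactant end of the path, by 0.6 kcal/mol, which counts as about the same. Turning to the next level, in electronic energy in the gas phase, the change from B3LYP-D3(BJ)/def2-SVP to M06-2X/def2-TZVP//B3LYP-D3(BJ)/def2-SVP raises the barrier, counted from the minimum at the reactant end of the path, by 6.8 kcal/mol. For the remaining level, in electronic energy in the gas phase, the change from B3LYP-D3(BJ)/def2-SVP to ωB97M-V/def2-TZVP//B3LYP-D3(BJ)/def2-SVP raises the barrier, counted from the minimum at the reactant end of the path, by 9.3 kcal/mol.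

Now the barriers themselves, in the same order of levels: on the geometries optimised at B3LYP-D3(BJ)/def2-SVP, the saddle point's and those of the minima on both sides, the barrier in electronic energy above the minimum at the reactant end of the path in the gas phase comes to 30.9 kcal/mol at B3LYP-D3(BJ)/def2-SVP, 31.5 kcal/mol at B3LYP/def2-SVP, 37.8 kcal/mol at M06-2X/def2-TZVP and 40.2 kcal/mol at ωB97M-V/def2-TZVP.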